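A: Start with what the forecaster could see: the drawn structures and the list of bonds that change. What it could not see was any number of the calculation. The reaction as drawn is `c1(C)cccc2c1n[c:7](c(C1C(C(=O)OCC)=C(C)NC(=C1C(=O)OCC)C)c2)[Cl:9].c1n[n-:2]cc1>>C1(=C(C(c2cc3c(c(ccc3)C)n[c:7]2-[n:2]2cccn2)C(=C(C)N1)C(OCC)=O)C(=O)OCC)C.[Cl-:9]`

B: What does the drawing say about the step?

A: In kind, the step is an attack by an anion on an aromatic carbon that carries a halogen.

B: Which atoms are involved?

A: C7 bears Cl9 and stands next to the ring nitrogen of the quinoline. The pyrazolide carries its charge on N2. C7-N2 forms and C7-Cl9 breaks.

B: What did the forecaster make of those two bonds?

A: The forecaster reasoned that chloride would be a far more stable anion than the pyrazolide, so the step should run strongly downhill. It reasoned that N2 should then stay fairly far from C7 at the saddle point, compared with a finished bond. It also expected C7-Cl9 to be clearly stretched there.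

B: And the height of the barrier?

A: The forecaster judged the pyrazolide to be a rather weak nucleophile. It thought the naked anion could bind strongly to the nitrogen-hydrogen group of the dihydropyridine ring before any attack. That binding would have to be partly given up to reach C7. The ring on the neighbouring carbon should also add a cost to the approach. The forecaster concluded that both costs should add to the barrier.

B: What stands behind the numbers on the other side?

A: Energies and geometries stem from OrbMol v2, a neural network potential. The measure is gas-phase electronic energy, from the partners' complex.

B: How high is it, then?

A: The calculation comes out with a barrier that comes to 10.6 kcal/mol. The blind forecast of 18.0 kcal/mol for the barrier came out 7.4 kcal/mol too high. Just one starting arrangement and conformer of the partners was followed.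

B: And the step as a whole?

A: Between reactant and product stands a -49.9 kcal/mol reaction energy from the first minimum to the last, with the products still together as one complex.

B: Now the geometry of the saddle point. What do the bonds look like?

A: The charges and the Wiberg bond orders were taken from GFN2-xTB. Take the new bond. The product has C7-N2 of length 1.42 Å at the product end of the path. The computed saddle point has a C7-N2 bond order of 0.43 at the saddle and C7-N2 measuring 1.93 Å at the transition state. The forecast of 1.90 Å for C7-N2 lay 0.03 Å too short.

B: And the bond to chlorine?

A: The reactant has C7-Cl9 of length 1.74 Å at the reactant end. The saddle point shows a C7-Cl9 bond order of 0.88 in the transition state and C7-Cl9 measuring 1.80 Å in the transition state. The guess of 2.05 Å for C7-Cl9 proved 0.25 Å too long. The potential was fitted to ωB97M-V with def2-TZVPD. A correction fitted to DFT on related steps lowered the energy of the saddle point by three tenths of a kcal/mol.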